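Start with the groups on the reacting atoms in `C[Si](C)(C)O/[CH:5]=[CH:9]/[CH:4]=[CH2:3].FC(F)[CH:6]=[O:8]>>C[Si](C)(C)O[C@@H:5]1[CH:9]=[CH:4][CH2:3][C@H:6](C(F)F)[O:8]1`. C5 carries the trimethylsilyloxy group, and C9 is its neighbour in the chain. C3 is a bare methylene end. C6 is the aldehyde carbon, with the difluoromethyl group on it and O8 doubly bonded to it. What must change? C3-C6 forms and C5-O8 forms, and a six-membered ring closes through O8. C4-C9 rises to a double bond, while C3-C4, C9-C5 and C6-O8 each drop to a single bond. The step drawn here, read from left to right, is a hetero-Diels-Alder reaction of a diene with a heterodienophile. The transition state is endo.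

So you have one saddle point. How high is it? Which kind of energy do you count in, and from which zero?

Here the level is ωB97M-V/def2-TZVP//B3LYP-D3(BJ)/def2-SVP in the gas phase, energies are told in electronic energy and a barrier is measured from the separated molecules, save where something else is named. You begin with the bare electronic energy, where the calculation gives a 10.8 kcal/mol barrier at ωB97M-V/def2-TZVP//B3LYP-D3(BJ)/def2-SVP in the gas phase, in electronic energy, above the separated molecules. What happens once the vibrations enter? With zero-point energy, the saddle point carries a 13.0 kcal/mol barrier at ωB97M-V/def2-TZVP//B3LYP-D3(BJ)/def2-SVP in the gas phase, in electronic energy with zero-point energy, above the separated molecules. Enthalpy brings an 11.9 kcal/mol barrier at ωB97M-V/def2-TZVP//B3LYP-D3(BJ)/def2-SVP in the gas phase, in enthalpy, above the separated molecules. Next comes free energy, and there you find a 27.1 kcal/mol barrier at ωB97M-V/def2-TZVP//B3LYP-D3(BJ)/def2-SVP in the gas phase, in free energy (harmonic, 1 atm), above the separated molecules.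

What about the soft vibrations? The treatment of low modes after Grimme places the entropy of each vibration between that of a harmonic oscillator and that of a free rotor, the softer the vibration the closer to the rotor, and it leaves zero-point energy and enthalpy harmonic. With that treatment you have a 27.7 kcal/mol barrier at ωB97M-V/def2-TZVP//B3LYP-D3(BJ)/def2-SVP in the gas phase, in free energy (low modes after Grimme, 1 atm), above the separated molecules.

Now the standard state. The harmonic treatment gives a 25.2 kcal/mol barrier at ωB97M-V/def2-TZVP//B3LYP-D3(BJ)/def2-SVP in the gas phase, in free energy (harmonic, 1 M), above the separated molecules. The treatment after Grimme gives a 25.8 kcal/mol barrier at ωB97M-V/def2-TZVP//B3LYP-D3(BJ)/def2-SVP in the gas phase, in free energy (low modes after Grimme, 1 M), above the separated molecules.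

From where do you count? Up to now your zero has been the separated molecules. The two partners also form a complex, and that complex is a starting point of its own. Counted from it, the saddle point carries a 12.7 kcal/mol barrier at ωB97M-V/def2-TZVP//B3LYP-D3(BJ)/def2-SVP in the gas phase, in electronic energy, above the complex of the two partners. In free energy, the same complex gives a 16.5 kcal/mol barrier at ωB97M-V/def2-TZVP//B3LYP-D3(BJ)/def2-SVP in the gas phase, in free energy (harmonic, 1 atm), above the complex of the two partners.

How far apart do the two zeros lie? Counted from the complex of the two partners the barrier in electronic energy at B3LYP-D3(BJ)/def2-SVP in the gas phase is 5.1 kcal/mol higher than counted from the separated molecules. The depth of the complex is no sharp number here: in a double-zeta basis close partners borrow each other's basis functions, and that lowers both the complex and the transition state by a few kcal/mol against the separated molecules.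

Where does the step lead? The path ends with a reaction energy of -28.5 kcal/mol at B3LYP-D3(BJ)/def2-SVP in the gas phase, in electronic energy, between the minima at the two ends of the path. The same path shows a reaction energy of -31.2 kcal/mol at ωB97M-V/def2-TZVP//B3LYP-D3(BJ)/def2-SVP in the gas phase, in electronic energy, between the minima at the two ends of the path.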